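Start with the groups at the reacting atoms, as drawn: `CC[C@H:3]1[C:4](=O)[C:6](OC)=[C:2]1OC>>CC/[CH:3]=[C:2](/OC)[C:6](OC)=[C:4]=O`. As drawn, from left to right, this step is an electrocyclic ring opening of a cyclobutenone to a vinylketene. The left side is a four-membered carbon ring made of C3, C4, C6 and C2. C3 carries an ethyl group and one hydrogen and is a stereocentre. C4 is the ketone carbon, doubly bonded to its oxygen and joined to both C3 and C6. C6 and C2 each carry a methoxy group and share the ring double bond, and C2 is also joined to C3. The right side is an open chain with no ring: the ethyl group sits on C3, which keeps one hydrogen, and the chain then runs through C2 and C6 to C4, which ends in the oxygen. One bond breaks: C4-C3, between the ketone carbon and the carbon bearing the ethyl group. No new pair of atoms becomes bonded. C2-C3 rises to a double bond, C4-C6 rises to a double bond, and C6-C2 drops to a single bond. C4 on the right has two double bonds, one to C6 and one to oxygen. The stereocentre at C3 is gone on the right, and the drawing gives the C2-C3 double bond a fixed configuration. Electronic energies in the gas phase are used throughout; the geometries come from B3LYP-D3(BJ)/def2-SVP and stay the same at both levels; reaction energies are differences between the minima at the two ends of the path. This step's reaction energy reads 18.9 kcal/mol at M06-2X/def2-TZVP and 20.5 kcal/mol at ωB97M-V/def2-TZVP; the shift is +1.6 kcal/mol. Among the 127 steps counted for this class, the median shift is +2.6 kcal/mol and eight of ten fall between +2.1 kcal/mol and +3.4 kcal/mol; this step, one of those counted, lies under that span. For a further step of this class, its reaction energy at M06-2X/def2-TZVP plus 2.6 kcal/mol stands for the one at ωB97M-V/def2-TZVP, usually to within 0.8 kcal/mol, as far as that span reaches from the median; the margin tells how well the one level can stand in for the other in this class, not how accurate either is. On this step: 18.9 kcal/mol plus 2.6 kcal/mol gives 21.5 kcal/mol; at ωB97M-V/def2-TZVP the calculation gives 20.5 kcal/mol, 1.0 kcal/mol away, outside the margin.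

How often such an estimate holds was counted on some computed cases of the class; for further cases it may hold less often.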